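Look at the ring with me, with nothing but the drawn structures to go on. The forecaster thought at once that the ring should come apart as the reverse of a cycloaddition. The reactant is `[H]/N=[C:3]1\[O:2][CH2:1][O:7][CH2:9]1`, a ring of five atoms. C3 carries the imino group and is bonded to O2 and to C9. C1 is a methylene carbon between O2 and O7, and C9 is the other methylene carbon, bonded to O7. What has to happen? C3-C9 breaks and C1-O2 breaks, and the ring splits into `[O+:7](=[CH2:1])[CH2-:9]` and `N=[C:3]=[O:2]`.

How did the reasoning go from there? The forecaster reasoned that the ylide fragment would lie very high in energy. It reasoned that the opposite direction, the two fragments joining, should therefore be almost free of a barrier. The step as written would then have to pay for the whole energy change plus a small extra hump, and that is how the barrier was guessed. The forecaster concluded that a transition state reached so close to the fragments should be late, with both breaking bonds stretched. On the two lengths, the forecaster thought that the imino group on C3 would help C3-C9 to part. It expected O7 to assist at C1, and it expected C1-O2 to be the shorter of the two distances at the saddle point.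

Now to the computed structure, and you can start with geometry. The ring begins with C3-C9 measuring 1.52 Å at the reactant end of the path and C1-O2 measuring 1.42 Å. Where does the carbon-carbon distance stand at the top of the path? The optimised saddle point has C3-C9 measuring 2.29 Å at the transition state. The forecast of 2.30 Å for C3-C9 is 0.01 Å longer than the calculated value and counts as a hit. And the carbon-oxygen distance? There the same structure shows C1-O2 measuring 2.74 Å. On that second distance, the forecast of 2.15 Å for C1-O2 is 0.59 Å shorter than the calculated value.

Lengths are one way of asking how far a bond has gone; bond orders are another. A word on definitions: charges are IAO charges and bond orders are Wiberg bond orders in the IAO basis, at B3LYP-D3(BJ)/def2-SVP. By that count, C3-C9 has made 78% of its change in bond order at the transition state, and C1-O2 has made 92% of its change in bond order. For the pair, the two breaking bonds have made 85% of their change in bond order on average. The bonds that stay in the fragments can be read the same way: the calculation finds a bond order of 1.80 for C3-O2 and a bond order of 1.38 for O7-C1. What does this say about the place of the saddle point on the path? The blind forecast that the transition state would be late holds: the transition state is late.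

That leaves the energy, and you need the convention before the number: what follows is electronic energy at ωB97M-V/def2-TZVP on geometries from B3LYP-D3(BJ)/def2-SVP in the gas phase wherever nothing else is named, with each barrier counted from the minimum at the reactant end of the path. How high does the product side lie? The two fragments come with a reaction energy in electronic energy between the minima at the two ends of the path at ωB97M-V/def2-TZVP//B3LYP-D3(BJ)/def2-SVP in the gas phase that comes to 71.2 kcal/mol. How high is the top? For the climb from the ring the calculation gives a barrier of 75.2 kcal/mol in electronic energy above the minimum at the reactant end of the path at ωB97M-V/def2-TZVP//B3LYP-D3(BJ)/def2-SVP in the gas phase. Against that figure, the blind forecast of 52.0 kcal/mol for the barrier in electronic energy above the minimum at the reactant end of the path at ωB97M-V/def2-TZVP//B3LYP-D3(BJ)/def2-SVP in the gas phase lies 23.2 kcal/mol under the calculated value.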